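Which bonds have to be made and broken when `C[C@@H:2]1[C:4](=O)[O:1][CH2:6][CH:5]=[C:3]1c1ccccc1>>C/[CH:2]=[C:3](/c1ccccc1)[CH:5]=[CH2:6].O=[C:4]=[O:1]` runs from left to right, and how far along its path does the saddle point of this step lie among its like?

Two bonds have to go: C2-C4 breaks and C6-O1 breaks. What has to be made is built from links already present: C2-C3 rises to a double bond, C5-C6 rises to a double bond, O1-C4 rises to a double bond, and C3-C5 drops to a single bond.

The step drawn here, read from left to right, is a retro-hetero-Diels-Alder loss of carbon dioxide from a 3,6-dihydro-2-pyranone to a diene.

Take the reactant atom by atom. It is one six-membered ring. Walking round it from the oxygen, O1 is joined to C4 on one side and to C6 on the other. C4 is the carbonyl carbon of the ester group: it holds its second oxygen by a double bond, and its single bonds go to O1 and to C2. C2 is a ring carbon with one hydrogen and a methyl group, and the drawing fixes its configuration. C3 is the next ring atom; it bears the phenyl group, and its double bond runs to C5. C5 carries one hydrogen, and C6 is a methylene group joined to C5 and O1.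

Now read the right side of the arrow. Cutting C2-C4 and C6-O1 takes C4 and O1 out of the ring, with the carbonyl oxygen still on C4, and those three atoms are the carbon dioxide. The other four ring atoms stay in a chain, C2, C3, C5, C6. That chain is the diene: its double bonds are C2-C3 and C5-C6, joined by the single bond C3-C5. The methyl group stays on C2, now an end of the diene, and C2 keeps its hydrogen. The phenyl group stays on C3, an inner carbon of the diene. C5 keeps its hydrogen, and C6 is now a terminal methylene group with its two hydrogens.

The reacting atoms thus carry two groups beyond hydrogen, methyl at C2 and phenyl at C3, and these stand on neighbouring atoms. Of the two breaking bonds, C2-C4 joins two carbons and C6-O1 joins carbon to oxygen. How far each has come is a question for the path itself, followed from the saddle point down to both ends.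

Energies are electronic, at B3LYP-D3(BJ)/def2-SVP in the gas phase, counted from the minimum at the reactant end of the path; how far a bond has come means the share made of its change in Wiberg bond order between the path's two ends. The barrier comes to 41.9 kcal/mol, the reaction energy to -0.9 kcal/mol. At the saddle point C2-C4 measures 1.72 Å (bond order 0.67) and C6-O1 measures 2.23 Å (bond order 0.27). The 409 steps of its class, computed alike, have a median of 53% for how far the two breaking bonds have come at the saddle point, and eight of ten lie between 50% and 56%; here it is 50% on the mean: this step lies at the lower edge of that span, within a point of its end. Halved at the median of their reaction energies, -0.4 kcal/mol, these steps show a median of 53% at the saddle points of the half with the lower reaction energies and of 54% in the other half: within a point of each other: in this class the two halves do not part; this step is of the half with the lower reaction energies. Three classes computed alike, in the order of their median reaction energies, each with that median and with the median of how far the bonds have come at its saddle points: a 1,3-dipolar cycloaddition of an azomethine imine to an alkyne, 57 steps: -58.7 kcal/mol, 24%; a 1,3-dipolar cycloaddition of an azimine to an alkene, 45 steps: -26.9 kcal/mol, 39%; this step's class, 409 steps: -0.4 kcal/mol, 53%. Of every 100 steps of this step's class 0 have the bond in C2-C4's place further along at the saddle point, 100 the one in C6-O1's place, and in 0 the two are level or no call can be made; in this step C6-O1 is the further along. In this step's class the bonds have come within 3 points of the class's median in eight of ten or more of the steps: so much to allow for on a next step of the class.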